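`O=c1o[cH:6][cH:4][cH:9][cH:3]1.CO/[CH:2]=[CH:8]/C#N>>CO[C@@H:2]1[C@@H:6]2OC(=O)[C@@H:3]([CH:9]=[CH:4]2)[C@H:8]1C#N`

`O=c1o[cH:6][cH:4][cH:9][cH:3]1.N#C/[CH:8]=[CH:2]/Cl>>N#C[C@H:8]1[C@@H:3]2C(=O)O[C@@H:6]([CH:4]=[CH:9]2)[C@@H:2]1Cl`

Read from left to right, both reactions drawn here are of one class: each is a Diels-Alder reaction of a 2-pyrone with an alkene.

The methoxy member and the chloro member start from the same diene, the pyrone `O=c1o[cH:6][cH:4][cH:9][cH:3]1`, a ring that holds an oxygen atom and, beside it, a carbonyl carbon. C6 is the ring carbon bonded to that oxygen, and C3 is the ring carbon bonded to the carbonyl carbon. The four atoms C3, C9, C4 and C6 make up the diene. The alkene partner in each member carries a cyano group on C8. In both reactions C3-C8 forms and C6-C2 forms, and no bond breaks as drawn. C8-C2, C3-C9 and C4-C6 each drop to a single bond, and C9-C4 rises to a double bond. The one group that is changed sits on C2: the methoxy member has a methoxy group there, bonded through its oxygen, in `CO/[CH:2]=[CH:8]/C#N`, and the chloro member has a chlorine atom there, in `N#C/[CH:8]=[CH:2]/Cl`. C2 is itself a reacting atom, one end of the new bond C6-C2. Each product is a bridged bicyclic lactone with C3 and C6 as bridgeheads, linked by three bridges: the ring oxygen with the carbonyl carbon, the pair C9 and C4, and the pair C2 and C8.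

The two barriers have the same kind of zero: the separated molecules; a gap is called only where it is larger than 1.0 kcal/mol; the barriers are given at B3LYP-D3(BJ)/def2-SVP, in the gas phase, all of them; no structure is optimised anew for the other kind of energy: geometries and harmonic frequencies are those of B3LYP-D3(BJ)/def2-SVP; a free energy here means 298.15 K and an ideal gas at 1 atm for every molecule; two freely moving molecules have become one body at the saddle point, which trades translation and rotation for vibration, and the free energy counts this trade where the electronic energy does not.

In electronic energy the calculation gives 23.1 kcal/mol for the methoxy member and 19.0 kcal/mol for the chloro member: the chloro member has the lower barrier, by 4.1 kcal/mol.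

In free energy the barrier is 37.9 kcal/mol for the methoxy member and 33.7 kcal/mol for the chloro member: the chloro member has the lower barrier, by 4.2 kcal/mol.

The methoxy member's barrier moves by +14.8 kcal/mol from electronic energy to free energy, the chloro member's by +14.7 kcal/mol; taken as the chloro member's barrier less the methoxy member's, the gap is -4.1 kcal/mol in electronic energy and -4.2 kcal/mol in free energy, a move of 0.1 kcal/mol.

For the 183 pairs counted in this class, which 132 reactions make up, the same change of the kind of energy moves a barrier by 15.0 kcal/mol in the median and a pair's gap by 0.4 kcal/mol, sizes without sign; eight of ten gaps move by 0.7 kcal/mol or less; counted over the 132 pairs whose gap is called in electronic energy: the same order in free energy in 119, the other order in 1, too close to call in 12; this pair is one of those counted.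

Where a further pair of the class comes in, the gap in free energy is estimated as the gap in electronic energy, plus or minus 0.7 kcal/mol in eight cases of ten; the barriers themselves move at least twice as far: 15.0 kcal/mol in the median against 0.4 kcal/mol; the 0.7 kcal/mol comes from the spread of the gaps' moves and says nothing of the error of the harmonic treatment.

Here the gap moves by 0.1 kcal/mol, which is within the allowance of 0.7 kcal/mol; the order of the two holds, with the chloro member the lower in electronic energy as in free energy.

How often such an estimate holds was counted on some computed cases of the class; for further cases it may hold less often.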